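`[H]/N=[C:5](/[NH:2][CH:1]=O)[CH3:8]`

Four atoms, C1, N2, C5 and C8, make up the ring at the saddle point of the step `[H]/N=[C:5](/[NH:2][CH:1]=O)[CH3:8]>>O=[CH:1][CH3:8].N=[C:5]=[NH:2]`. The steps classed with this one are steps that start from one molecule, taken from two public data sets and computed anew; they share one pattern of bonds with it: a carbon-carbon bond forms, a carbon-carbon bond breaks, a carbon-nitrogen bond breaks and a carbon-nitrogen single bond becomes a double bond. In the steps of one class the same bonds change and the same ones share an atom; the members have at most 10 non-hydrogen atoms. The reactant `[H]/N=[C:5](\[CH3:8])[NH:2][CH:1]=O` is an open-chain, uncharged amidine. Its central carbon C5 carries the methyl carbon C8, a doubly bonded imino nitrogen with one hydrogen, and the amino nitrogen N2. N2 bears one hydrogen and links C5 to C1, the carbon of a formyl group, which holds one hydrogen and a doubly bonded oxygen. The chain C1, N2, C5, C8 runs through the reacting atoms, and its two ends, C1 and C8, share no bond in the reactant. Between these ends C8-C1 forms. C8-C5 breaks, and N2-C1 breaks as well, which parts the one molecule into two. C5-N2 rises to a double bond. The new bond gives acetaldehyde, `[CH3:8][CH:1]=O`, in which the carbonyl carbon C1 bears the methyl carbon C8. The second product is carbodiimide, `N=[C:5]=[NH:2]`, in which C5 bears two double bonds, one to N2 and one to the other nitrogen. B3LYP-D3(BJ)/def2-SVP, gas phase, for energies, geometries and harmonic frequencies alike; in this class one molecule passes through the saddle point, and both barriers count from the minimum at the reactant end of the path. At absolute zero the vibrations still hold energy, the zero-point energy; its change up to the saddle point corrects the electronic barrier. For this step the calculation gives 95.2 kcal/mol in electronic energy and 90.7 kcal/mol with zero-point energy: its correction is -4.5 kcal/mol. Over 151 counted steps of the class: a median correction of -3.2 kcal/mol, -4.2 kcal/mol to -2.4 kcal/mol for four in five; this step's correction lies under that range. The rule to carry over: electronic barrier less 3.2 kcal/mol gives the barrier with zero-point energy, within 1.0 kcal/mol for at least four in five counted steps. What the median correction gives here, 92.0 kcal/mol, misses the computed 90.7 kcal/mol by 1.3 kcal/mol: outside the margin.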